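The forecaster thought at once of the trifluoroacetyl group on the alkene, and it reasoned that this group should leave the double bond strongly electron-poor. The step under discussion is drawn as `COC[N:1]=[N+:4]=[N-:3].C[C:6](C(=O)C(F)(F)F)=[CH2:8]>>COC[N:1]1[N:4]=[N:3][CH2:8][C@@:6]1(C)C(=O)C(F)(F)F`. The step drawn here, read from left to right, is a 1,3-dipolar cycloaddition of an azide to an alkene. Partner A is `COC[N:1]=[N+:4]=[N-:3]`, which bears N1, N3 and N4, and partner B is `[CH2:8]=[C:6](C)C(=O)C(F)(F)F`, which bears C6 and C8. As drawn, C6 bears a methyl group and the trifluoroacetyl group, C8 is the unsubstituted methylene end of the alkene, and N1 bears the methoxymethyl group. Two bonds form, N1-C6 and N3-C8, and they close a five-membered ring of N1, N4, N3, C8 and C6. C6-C8 drops to a single bond, and so does N1-N4.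

From these structures the forecaster expected the azide to donate electrons into the empty orbital of the alkene. It reasoned that this orbital should be largest on C8. The forecaster mistook N3 for the more nucleophilic end, which in an azide is the substituted nitrogen, here N1, and so it expected a well-developed bond from N3 to C8. The forecaster assumed that N1-C6 would lag, since the methyl and acyl groups on C6 and the methoxymethyl group on N1 should hinder its approach. The forecaster judged that the activation by the acyl group should pull the barrier of an alkyl azide down. It also thought that both forming bonds would still stand beyond bonding distance. It pictured a geometry that would already be noticeably distorted, and it concluded that the transition state would be central.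

Now to the optimised geometry, beginning with the terminal nitrogen and the methylene end. The calculation finds N3-C8 measuring 1.99 Å at the transition state. The forecast of 2.15 Å for N3-C8 was 0.16 Å too long. At the substituted end of the alkene, the optimised structure has N1-C6 measuring 2.16 Å. The forecast of 2.35 Å for N1-C6 was 0.19 Å too long. The ring of the product closes with N3-C8 measuring 1.48 Å at the product end of the path and N1-C6 measuring 1.48 Å.

The next question is how far each bond has come. For that, by bond order is meant the Wiberg bond order in the IAO basis, by charge the IAO charge, at B3LYP-D3(BJ)/def2-SVP. The two new contacts show a bond order of 0.46 for N3-C8 at the transition state and a bond order of 0.28 for N1-C6. Inside the partners, the old bonds show a bond order of 1.44 for N1-N4, a bond order of 2.03 for N4-N3 and a bond order of 1.42 for C6-C8. Measured against the whole path, N3-C8 stands at 47% of its change in bond order, and N1-C6 stands at 30% of its change in bond order. The two forming bonds have made 38% of their change in bond order on average. On the position of the saddle point along the path, the blind forecast that the transition state would be central does not hold: the transition state is early. The path has a single stage.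

Energies remain, and energies are given in electronic energy at B3LYP-D3(BJ)/def2-TZVP//B3LYP-D3(BJ)/def2-SVP in the gas phase, unless something else is named, and a barrier is counted from the separated molecules. Over the whole step the calculation yields a reaction energy of -17.4 kcal/mol in electronic energy between the separate, relaxed molecules of the two sides at B3LYP-D3(BJ)/def2-TZVP//B3LYP-D3(BJ)/def2-SVP in the gas phase. Among the frontier orbitals of the separate partners, the gap from the HOMO of partner A to the LUMO of partner B at B3LYP-D3(BJ)/def2-SVP, 4.9 eV, is smaller than the gap from the HOMO of partner B to the LUMO of partner A at B3LYP-D3(BJ)/def2-SVP, 7.0 eV. Split into deformation and interaction, the 25.2 kcal/mol of electronic energy to distort partner A, the 8.4 kcal/mol of electronic energy to distort partner B and the electronic interaction energy of -23.7 kcal/mol between them add up to the barrier of 9.9 kcal/mol in electronic energy above the separated molecules at B3LYP-D3(BJ)/def2-SVP in the gas phase. For the climb itself the calculation gives a 16.3 kcal/mol barrier in electronic energy above the separated molecules at B3LYP-D3(BJ)/def2-TZVP//B3LYP-D3(BJ)/def2-SVP in the gas phase. The blind forecast of 19.0 kcal/mol for the barrier in electronic energy above the separated molecules at B3LYP-D3(BJ)/def2-TZVP//B3LYP-D3(BJ)/def2-SVP in the gas phase was 2.7 kcal/mol too high. On the same geometries the more reliable ωB97M-V/def2-TZVP gives this step a barrier of 17.5 kcal/mol and a reaction energy of -28.7 kcal/mol.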